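Across `CN(C)[C:6](=[CH2:2])[CH2:3][N+:8](C)(C)[O-:5]>>CN(C)[C:6]([CH2:2][O:5][N:8](C)C)=[CH2:3]`, C2-O5 forms and C3-N8 breaks. The step drawn here, read from left to right, is a [2,3]-Meisenheimer rearrangement of an allylic amine oxide.

What is the reactant? `[CH2:2]=[C:6]([CH2:3][N+:8](C)(C)[O-:5])N(C)C` is a neutral molecule with two formal charges. N8 is positive and carries two methyl groups, C3 and O5, and O5 is negative. C3 is a methylene group bonded to C6, and C6 stands in a double bond to the methylene end C2.

What is the product? `[CH2:3]=[C:6]([CH2:2][O:5][N:8](C)C)N(C)C` carries no formal charge. O5 stands between C2 and N8, with a single bond to each, and N8 has three bonds in all.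

What becomes of the three-carbon chain? C6-C3 rises to a double bond. C2-C6 drops to a single bond.

What sits at the reacting carbons? C2 and C3 each bear two hydrogens, and C6 bears a dimethylamino group.

No structure was relaxed in a solvent model: each such model acts on the gas-phase geometries as they are; as its zero a barrier has the reactant at its lowest located minimum; all barriers rest on electronic energies from B3LYP-D3(BJ)/def2-SVP. This step's barrier stands at 16.5 kcal/mol in the gas phase and at 21.8 kcal/mol in a conductor-like polarizable continuum model of acetonitrile; that makes a shift of +5.3 kcal/mol. Looking at all 91 counted steps of this class, the barrier shifts by a median of +4.3 kcal/mol, in eight of ten steps by +2.1 kcal/mol to +5.6 kcal/mol; this step, itself counted, lies within that span. When a further step of the class is taken up, to get the barrier in the conductor-like model of acetonitrile, add 4.3 kcal/mol to the one in the gas phase; the margin that goes with the estimate is 2.2 kcal/mol, the span's greatest distance from the median; the margin tells how well the one medium's barrier can stand in for the other's, nothing on the continuum model's accuracy; with 2.2 kcal/mol of margin on 4.3 kcal/mol, eight cases of ten share the sign of the shift, while its size runs from +2.1 kcal/mol to +5.6 kcal/mol: which way is settled, how far is not. For the step at hand, 16.5 kcal/mol plus 4.3 kcal/mol gives 20.8 kcal/mol; computed in the conductor-like model of acetonitrile, the barrier is 21.8 kcal/mol, so that 1.0 kcal/mol lies between the two, inside the margin; the barrier in the gas phase, left as it is, lies 5.3 kcal/mol from the value computed in the conductor-like model of acetonitrile. On the same geometries the more reliable ωB97M-V/def2-TZVP gives this step a gas-phase barrier of 26.5 kcal/mol.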